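The isopropyl member is `CC(C)[N+:5]([B-:2](F)(F)[CH2:4][CH:1]=[CH2:7])=[CH2:6]>>CC(C)[N:5]([B:2](F)F)[CH2:6][CH2:7][CH:1]=[CH2:4]`, and the methyl member is `C[N+:5]([B-:2](F)(F)[CH2:4][CH:1]=[CH2:7])=[CH2:6]>>C[N:5]([B:2](F)F)[CH2:6][CH2:7][CH:1]=[CH2:4]`. The pair shown is made of two reactions of a single class: each time, from left to right as drawn, a transfer of the allyl group from boron to the imine carbon within the adduct of an allylborane with an imine, over a ring of six, giving an aminoborane.

Both reactions share one reacting core. On the left-hand side of each, boron B2 carries an allyl group, bound through C4, and is also bonded to nitrogen N5. N5 has a double bond to the methylene carbon C6, and the allyl group has its double bond between C7 and C1. The drawing places a formal negative charge on B2 and a formal positive charge on N5. On the right-hand side of each stands a neutral aminoborane, with both formal charges gone and a chain of four carbons on N5, running C6, C7, C1, C4, with a double bond at its far end. Comparing the two sides, C7-C6 is a new bond, C4-B2 is lost, C7-C1 drops to a single bond, C1-C4 rises to a double bond and N5-C6 drops to a single bond. The one group that is changed is the group on N5: an isopropyl group in the isopropyl member, a methyl group in the methyl member. On each side it sits directly on N5, an atom whose bond to C6 changes. C6 and B2, the neighbours of N5, are the atoms that carry the new bond and the lost bond.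

The four reaction energies are computed at B3LYP-D3(BJ)/def2-SVP for the gas phase; a reaction energy is, for both members, the difference between the reactant and the product, each at its lowest located minimum, left-hand side subtracted from right-hand side; the structures of reactants and products were optimised once, at B3LYP-D3(BJ)/def2-SVP, and their harmonic frequencies come from that level too; a difference of 1.0 kcal/mol or less is too close to call; above that, the lower reaction energy is the more negative or less positive one; free energy is meant at 298.15 K, with each molecule as an ideal gas at 1 atm. In electronic energy the reaction energy of the isopropyl member is -22.6 kcal/mol and that of the methyl member -23.6 kcal/mol; neither is named as the lower, since 1.0 kcal/mol is too close to call. In free energy the isopropyl member shows a reaction energy of -21.4 kcal/mol, the methyl member one of -22.8 kcal/mol, so that the methyl member lies 1.4 kcal/mol lower. On paper, the methyl member's reaction forwards and the isopropyl member's backwards add up to an exchange, whose energy is the methyl member's reaction energy less the isopropyl member's. The step from electronic energy to free energy changes the reaction energy of the isopropyl member by +1.2 kcal/mol and that of the methyl member by +0.8 kcal/mol; the difference between the two changes by 0.4 kcal/mol, from -1.0 kcal/mol to -1.4 kcal/mol. From 134 reactions of this class 182 pairs were formed and counted: a pair's difference changes by a median of 0.5 kcal/mol, against 1.7 kcal/mol for a reaction energy alone, both as sizes; in eight pairs out of ten the change is 0.9 kcal/mol or less; a lower member can be named in electronic energy in 102 pairs: in free energy the same member is lower in 87, the other in none, and the call is too close in 15; this pair was itself counted for the class. If a pair is a new one of this class, take the difference in free energy to be its value in electronic energy: within 0.9 kcal/mol of that value eight times out of ten; the ranking is kept in 87 of 102 ranked pairs; a difference changes by 0.5 kcal/mol in the median, a reaction energy on its own shifts by 1.7 kcal/mol: at least twice as much; what is measured is the change of the kind of energy, not the error of the harmonic treatment. Held against that rule, this pair's difference changes by 0.4 kcal/mol, within the rule's 0.9 kcal/mol; in electronic energy no lower member can be named, while in free energy the methyl member lies lower.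

How often such an estimate holds was counted on some computed cases of the class; for further cases it may hold less often.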